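The question is how high the barrier of `C[S:8]CC1CCC1.C[CH2:5][Cl:3]>>C[S@@+:8](CC1CCC1)[CH2:5]C.[Cl-:3]` lies, how long the two changing bonds are at the transition state, and what that transition state looks like.

The forecaster could see the structures, the bonds that change, the level and the medium; it could see no number of the calculation. As drawn, from left to right, this step is a bimolecular alkylation of a sulfide by an alkyl halide to a sulfonium salt. Partner A is `C[S:8]CC1CCC1`, which bears S8, and partner B is `C[CH2:5][Cl:3]`, which bears Cl3 and C5. In partner A, S8 carries a methyl group and a cyclobutylmethyl group. In partner B, C5 is a methylene carbon that bears a methyl group and Cl3. The ring of partner A has four carbon atoms and stays intact from left to right. As drawn, S8-C5 forms and C5-Cl3 breaks in the same step. On the product side S8 carries a formal positive charge and Cl3 stands alone as chloride.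

From these structures the forecaster judged sulfur to be only a moderate nucleophile. It reasoned that chloride would be only a moderate leaving group. The forecaster reasoned that the continuum would stabilise the emerging ion pair and that these two moderate partners would still keep the barrier up. The forecaster argued that the methyl group on C5 would raise the barrier a little. The cyclobutylmethyl group was thought to have little electronic effect on sulfur. For the geometry, the forecaster pictured C5-Cl3 stretched well beyond its normal length at the transition state. It expected S8-C5 to be still long there, with the sulfonium bond of the product as the yardstick. The forecaster reasoned that the ion pair would lie above the neutral reactants in energy, so the transition state should be product-like. The forecaster concluded that the saddle point would be late.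

The answer from the calculation begins with the shape of the path. The path has a single stage. Along the computed path the breaking bond shows C5-Cl3 measuring 1.84 Å at the reactant end of the path and C5-Cl3 measuring 2.41 Å at the transition state. The forecast of 2.45 Å for C5-Cl3 came out 0.04 Å too long, which counts as a hit. The forming bond has two reference points in the calculation, S8-C5 measuring 1.83 Å at the product end of the path and S8-C5 measuring 2.53 Å at the transition state. The forecast of 2.40 Å for S8-C5 came out 0.13 Å too short, which counts as a hit.

Now the electrons, and for them bond orders are Wiberg bond orders in the IAO basis and charges are IAO charges, at B3LYP-D3(BJ)/ma-def2-SVP (with p functions on hydrogen). What does each reacting atom carry on the way to the saddle point? The sulfur atom has 0.02 e on S8 at the reactant end of the path and 0.24 e on S8 at the transition state. The carbon atom under attack has -0.18 e on C5 at the reactant end of the path and -0.09 e on C5 at the transition state. The chlorine atom has -0.20 e on Cl3 at the reactant end of the path and -0.67 e on Cl3 at the transition state. Counted by molecule, partner A has given up 0.29 e of charge at the transition state, and partner B has taken up 0.29 e of charge at the transition state.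

How far have the two bonds come at the saddle point? The optimised structure carries a bond order of 0.37 for S8-C5 at the transition state and a bond order of 0.42 for C5-Cl3. S8-C5 has made 38% of its change in bond order, and C5-Cl3 has made 57% of its change in bond order. The two forming and breaking bonds have made 47% of their change in bond order on average. The blind forecast that the transition state would be late does not hold: the saddle point is central.

For the energies that come now, unless something else is named, an energy here is an electronic energy at M06-2X/def2-TZVP on geometries from B3LYP-D3(BJ)/ma-def2-SVP (with p functions on hydrogen) in a conductor-like polarizable continuum model of acetonitrile, and a barrier is counted from the separated molecules; the geometries were optimised in that medium too. Which pair of orbitals lies closer? Partner A contributes the HOMO of partner A at -6.2 eV at B3LYP-D3(BJ)/ma-def2-SVP (with p functions on hydrogen) and the LUMO of partner A at 0.3 eV at B3LYP-D3(BJ)/ma-def2-SVP (with p functions on hydrogen). Partner B contributes the HOMO of partner B at -8.3 eV at B3LYP-D3(BJ)/ma-def2-SVP (with p functions on hydrogen) and the LUMO of partner B at 0.1 eV at B3LYP-D3(BJ)/ma-def2-SVP (with p functions on hydrogen). The gap from the HOMO of partner A to the LUMO of partner B at B3LYP-D3(BJ)/ma-def2-SVP (with p functions on hydrogen), 6.3 eV, is smaller than the gap from the HOMO of partner B to the LUMO of partner A at B3LYP-D3(BJ)/ma-def2-SVP (with p functions on hydrogen), 8.6 eV.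

Which partner pays for reaching the shape of the saddle point? The electronic distortion energy of partner B at B3LYP-D3(BJ)/ma-def2-SVP (with p functions on hydrogen) in a conductor-like polarizable continuum model of acetonitrile, 23.8 kcal/mol, is larger than that of partner A, 0.1 kcal/mol. Between the two distorted partners the calculation has an electronic interaction energy of -10.6 kcal/mol between the two distorted partners at the transition state at B3LYP-D3(BJ)/ma-def2-SVP (with p functions on hydrogen) in a conductor-like polarizable continuum model of acetonitrile.

What separates the two sides of the drawn equation? The computed answer is a reaction energy in electronic energy between the separate, relaxed molecules of the two sides at M06-2X/def2-TZVP//B3LYP-D3(BJ)/ma-def2-SVP (with p functions on hydrogen) in a conductor-like polarizable continuum model of acetonitrile that comes to -1.8 kcal/mol. The forecaster's guess that the ion pair would lie above the neutral reactants does not hold for the separate ions at this level.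

That leaves the height of the saddle point, the quantity asked for at the start. On the geometry level alone the calculation has a barrier in electronic energy above the separated molecules at B3LYP-D3(BJ)/ma-def2-SVP (with p functions on hydrogen) in a conductor-like polarizable continuum model of acetonitrile that comes to 13.4 kcal/mol. The barrier that answers the question is a barrier in electronic energy above the separated molecules at M06-2X/def2-TZVP//B3LYP-D3(BJ)/ma-def2-SVP (with p functions on hydrogen) in a conductor-like polarizable continuum model of acetonitrile that comes to 22.6 kcal/mol. The blind forecast of 26.0 kcal/mol for the barrier in electronic energy above the separated molecules at M06-2X/def2-TZVP//B3LYP-D3(BJ)/ma-def2-SVP (with p functions on hydrogen) in a conductor-like polarizable continuum model of acetonitrile came out 3.4 kcal/mol too high.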